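The reactant `C[CH:8]1[C-:7]=[N+:5]=[C:4](O)[CH:3]1C` is a ring of five atoms: C3, C4, N5, C7 and C8. C3 and C8 are neighbouring ring carbons, each drawn with one hydrogen and one methyl group. C4 bears a hydroxyl group and is drawn with a double bond to N5, which carries the formal positive charge. C7 has no substituent outside the ring, carries the formal negative charge and is drawn with a double bond to N5. The product `C[CH:8]=[C:7]=[N:5]/[C:4](O)=[CH:3]\C` is an open chain with the same five atoms in a row, and both formal charges are gone.

A comparison of the two drawings gives the bonds that change. C3-C8 breaks, and that opens the ring. C8-C7 rises to a double bond, and C4-C3 rises to a double bond as well. C4-N5 drops to a single bond. The hydroxyl group stays on C4 and the methyl groups stay on C3 and C8. The reacting atoms are the five ring atoms themselves, so the transition state has the shape of a ring of five atoms.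

Several things are open. Does the ring open in a single event? How long is C3-C8 at the two ends of the stretch in which the bonds change, and what bond order goes with each length? Where on that stretch does the transition state lie? How high is the barrier?

Two conventions are needed for the answers. For the bonds, by bond order is meant the Wiberg bond order in the IAO basis. For the energies, the level is B3LYP-D3(BJ)/def2-SVP in the gas phase and the energies are given in electronic energy, unless something else is named; a barrier is counted from the minimum at the reactant end of the path.

On the course of the ring opening, the calculation finds that the path runs in one stage. The place to look at near the reactant end is the ring bond between the two methyl-bearing carbons: 2% into the stretch of the path in which the bonds change, the electronic energy at B3LYP-D3(BJ)/def2-SVP in the gas phase stands at 8.5 kcal/mol above the minimum at the reactant end of the path; C3-C8 is 1.64 Å long (bond order 0.90).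

The next thing to look for is the top of the profile. According to the calculation, the transition state lies at 53% of the stretch of the path in which the bonds change, and judged by how far the bond changes have come, the transition state is central. For the bond that opens the ring, C3-C8 reaches half of its change at 49% of the stretch of the path in which the bonds change.

The height of that top is the next question. The calculation gives a 24.2 kcal/mol barrier in electronic energy above the minimum at the reactant end of the path at B3LYP-D3(BJ)/def2-SVP in the gas phase. An energy on the same geometries with the second method gives a 31.8 kcal/mol barrier in electronic energy above the minimum at the reactant end of the path at ωB97M-V/def2-TZVP//B3LYP-D3(BJ)/def2-SVP in the gas phase.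

What remains is the same pair of carbons near the product end, where the drawing shows an open chain: 98% into the stretch of the path in which the bonds change, the electronic energy at B3LYP-D3(BJ)/def2-SVP in the gas phase stands at 12.3 kcal/mol above the minimum at the reactant end of the path; C3-C8 is 2.60 Å long (bond order 0.06).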